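Which bonds change in the step `C[C:5](=[CH:6][CH-:8][N+:3](c1ccc(Cl)cc1)=[CH2:4])[CH3:10]>>C[C:5](/[CH:6]=[CH:8]\[N:3](c1ccc(Cl)cc1)[CH3:4])=[CH2:10]`, what stands on each side of it, and where does the step lie in its class?

H10-C4 has to be made and H10-C10 has to be broken. As drawn, from left to right, this step is a [1,6] shift of hydrogen from a methyl group, cis to the dipole on the far carbon of the vinyl group, to the methylene end of a vinyl azomethine ylide, giving an N-methyl-1-aminodiene.

The reactant is an ylide with no net charge: N3 bears a formal positive charge and C8 a formal negative charge. Three groups sit on N3: a para-chlorophenyl ring, the methylene carbon C4 through a double bond, and C8 through a single bond. C8 bears one hydrogen and is joined to C6, and C6 is double-bonded to C5. Two methyl groups sit on C5; one of them is C10, the carbon that holds H10, and the other carries no label.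

The product is an aminodiene with no formal charges. C4 is now a methyl group on N3, with the former H10 as its third hydrogen, and C10 is now a methylene end. C10-C5 rises to a double bond and C6-C8 rises to a double bond, while C5-C6 drops to a single bond and N3-C4 drops to a single bond. Across the new double bond between C6 and C8, C5 and N3 are drawn cis.

By reaction energy is meant the difference between the reactant and the product, each at its lowest located minimum; all energies are electronic energies in the gas phase; the geometries come from B3LYP-D3(BJ)/def2-SVP and stay the same at both levels. At M06-2X/def2-TZVP this step's reaction energy is -29.0 kcal/mol; at ωB97M-V/def2-TZVP it is -30.2 kcal/mol, a shift of -1.2 kcal/mol. For this class (127 counted steps), the same change of level shifts the reaction energy by -1.7 kcal/mol in the median, by -2.6 kcal/mol to -1.0 kcal/mol in eight of ten; this step, not one of those counted, lies inside that span. As to a further step of the class, take 1.7 kcal/mol off its reaction energy at M06-2X/def2-TZVP to estimate the one at ωB97M-V/def2-TZVP, with a margin of 0.9 kcal/mol, as far as that span reaches from the median; what the margin covers is the shift's spread among the counted steps, not the error of either level; a margin of more than half the median (0.9 kcal/mol on 1.7 kcal/mol) leaves the sign of the shift settled in eight cases of ten and its size open between -2.6 kcal/mol and -1.0 kcal/mol: what carries over is which way, not how far. For this step the rule yields -29.0 kcal/mol less 1.7 kcal/mol, that is -30.7 kcal/mol, where ωB97M-V/def2-TZVP gives -30.2 kcal/mol, a gap of 0.5 kcal/mol, inside the margin; if the 1.7 kcal/mol is left out, the gap comes to 1.2 kcal/mol.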